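The groups at the reacting atoms can be read directly from the reaction as drawn, `C/[C:1](=[N:6]\c1ccccc1Cl)[O:8][c:9]1ccccc1>>C[C:1]([N:6](c1ccccc1Cl)[c:9]1ccccc1)=[O:8]`. In the reactant, C1 carries a methyl group and stands between two heteroatoms: it is double-bonded to N6 and single-bonded to O8. This makes the molecule an imidate. N6 carries an aryl group, a benzene ring with a chlorine atom on the ring carbon next to the one attached to N6. O8 carries a phenyl group through C9, a ring carbon whose two ring neighbours each bear a hydrogen. The phenyl group has no substituent anywhere on its ring. The chlorine therefore sits on the ring attached to N6, and on neither of the atoms C9 and O8 of the bond that breaks.

As drawn, from left to right, this step is a Chapman rearrangement.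

Four bonds change between the two drawn structures. One bond forms and one breaks, and both belong to C9. C9-N6 forms as a new bond, and C9-O8 breaks, so the phenyl group passes from O8 to N6. The two remaining changes lie in the unit that holds C1. O8-C1 rises to a double bond, and C1-N6 drops to a single bond. C1 stays bonded to both heteroatoms throughout, and its methyl group stays in place. The chlorinated ring also stays on N6 on both sides of the arrow. The drawings fix the two ends of the step and say nothing of the path between them, nor of how far each of the four changes has gone at any point along it.

The product is a tertiary amide. Its C1 carries the methyl group and a double bond to O8, which together make up an acetyl group on N6. N6 now bears three carbon substituents: C1 of the acetyl group, C9 of the phenyl group, and the ring carbon of the chlorinated ring. The oxygen atom, which bore the phenyl group in the reactant, bears no aryl group in the product.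

At B3LYP-D3(BJ)/def2-SVP in the gas phase: electronic energies, counted from the minimum at the reactant end of the path; a bond's progress is the share made of its change in Wiberg bond order between the path's two ends. The barrier comes to 42.8 kcal/mol, the reaction energy to -14.6 kcal/mol. The saddle point has C9-N6 at 1.88 Å (bond order 0.47) and C9-O8 at 1.79 Å (bond order 0.51). On the mean the two forming and breaking bonds have come 47% of their way at the saddle point; the 111 steps of its class computed alike show a median of 46%, eight of ten between 45% and 47%: this step lies at the upper edge of that span, within a point of its end. Halved at the median of their reaction energies, -18.7 kcal/mol, these steps show a median of 46% at the saddle points of the more downhill half and of 46% in the other half: within a point of each other: in this class the two halves do not part; this step is of the less downhill half. Beside two other classes computed alike, from the most downhill on, each with its median reaction energy and the median of how far the bonds have come at its saddle points: 78 steps of the kind a Diels-Alder reaction with an alkyne as the dienophile: -54.9 kcal/mol, 29%; this step's own class, 111 steps: -18.7 kcal/mol, 46%; 108 steps of the kind a retro-Diels-Alder loss of an alkene from a bicyclooctadiene to an arene: -5.2 kcal/mol, 51%. On a next step of this step's class allow for one point to either side of the class's median: eight of ten or more of its steps lie within that.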